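`N#C[C:1]1=[C:2](C#N)[C@:4]2(c3ccc(F)cc3)[CH:10]=[CH:7][C@H:3]1[CH2:11][CH2:8]2`

Cyano groups sit on C1 and C2, next to the reacting atoms C3 and C4, and a para-fluorophenyl group sits on C4 itself, in the reaction as drawn: `N#C[C:1]1=[C:2](C#N)[C@:4]2(c3ccc(F)cc3)[CH:10]=[CH:7][C@H:3]1[CH2:11][CH2:8]2>>N#C[c:1]1[c:2](C#N)[c:4](-c2ccc(F)cc2)[cH:10][cH:7][cH:3]1.[CH2:11]=[CH2:8]`. As drawn, from left to right, this step is a retro-Diels-Alder loss of an alkene from a bicyclooctadiene to an arene.

The molecule on the left is a bicycle with C3 and C4 as its bridgeheads. Three bridges join these two carbons. One runs through C1 and C2, which are doubly bonded to each other, with C1 attached to C3 and C2 attached to C4. A second runs through C7 and C10, also doubly bonded to each other, with C7 attached to C3 and C10 attached to C4. The third consists of the two methylene carbons C11 and C8, with C11 attached to C3 and C8 attached to C4. The bridgehead C3 carries a hydrogen where C4 carries the para-fluorophenyl group.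

Two molecules stand on the right. One is an arene whose ring runs through C1, C2, C4, C10, C7 and C3, with hydrogens on C10, C7 and C3. The other is ethene, made up of C11 and C8 with their two hydrogens each.

C4-C8 breaks, which parts a methylene carbon from the carbon bearing the para-fluorophenyl group. C3-C11 breaks, which parts the other methylene carbon from the carbon bearing the hydrogen. C11-C8 rises to a double bond. No pair of atoms that stands unbonded on the left is joined on the right.

A reaction energy is the difference between the separate, relaxed molecules of the two sides; the two levels differ in how the energy is computed, not in the structures: the geometries are those of B3LYP-D3(BJ)/def2-SVP; all energies are electronic energies in the gas phase. This step's reaction energy is -0.6 kcal/mol at M06-2X/def2-TZVP and 3.1 kcal/mol at ωB97M-V/def2-TZVP, a shift of +3.7 kcal/mol; the reaction energy's sign turns between the two levels. Over 149 counted steps of this class, the shift has its median at +3.3 kcal/mol; +2.9 kcal/mol to +3.8 kcal/mol holds eight of ten; this step is among those counted and lies inside that span. As to a further step of the class, add 3.3 kcal/mol to its reaction energy at M06-2X/def2-TZVP to estimate the one at ωB97M-V/def2-TZVP; 0.5 kcal/mol is the margin (how far that span reaches from its median); what the margin covers is the shift's spread among the counted steps, not the error of either level. This step by the rule: -0.6 kcal/mol plus 3.3 kcal/mol comes to 2.7 kcal/mol, against 3.1 kcal/mol at ωB97M-V/def2-TZVP; the two values lie 0.4 kcal/mol apart, inside the margin.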